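Note to self on this step, forecast first and calculation second. The forecaster saw the structures, the bonds that change, the level, the medium and what was asked. It saw no number from the calculation: no energy, no length, no bond order.

The step as drawn: `[CH3:8][OH:3].C/[N:2]=[CH:4]/CCc1ccccc1>>[CH2:8]=[O:3].C[NH:2][CH2:4]CCc1ccccc1`. The step drawn here, read from left to right, is an uncatalysed transfer of two hydrogens from an alcohol to an imine. Partner A is `[CH3:8][OH:3]`, which bears O3, H8, C8 and H3, and partner B is `C/[N:2]=[CH:4]/CCc1ccccc1`, which bears N2 and C4.

Reading the drawing: H8 leaves C8 and lands on C4, and H3 leaves O3 and lands on N2. So H8-C8 and O3-H3 break, while H8-C4 and H3-N2 form. C8-O3 rises to a double bond and C4-N2 drops to a single bond. The right-hand side holds `C=O` and `C[NH:2][CH2:4]CCc1ccccc1`. Partner B carries a methyl group on N2 and, on C4, a two-carbon chain ending in a phenyl ring.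

The forecaster reasoned that partner A would be a poor hydride donor, with strong carbon-hydrogen bonds. It reasoned that the hydride half would be the hard part and would dominate the barrier. From that the forecaster guessed a figure for the barrier. The forecaster judged that taking hydrogen off partner A would cost roughly what adding it to partner B returned, so the step should be close to thermoneutral. It concluded that the transition state should sit near the middle of the path. The forecaster pictured H8 roughly midway between C8 and C4. It reasoned that the methyl group on N2 would make that nitrogen more basic. The forecaster expected the transfer of H3 to be somewhat more advanced than the transfer of H8. It guessed a figure for each of H8-C8 and H3-N2.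

Now the optimised geometry, bond by bond. Partner A enters with H8-C8 measuring 1.11 Å at the reactant end of the path, and the saddle point has H8-C8 measuring 1.28 Å at the transition state. The forecast of 1.38 Å for H8-C8 came out 0.10 Å too long, which counts as a hit. At the receiving carbon the calculation has H8-C4 measuring 1.55 Å, on the way to H8-C4 measuring 1.12 Å at the product end of the path. The product side gives N2 H3-N2 measuring 1.02 Å, and the saddle point has H3-N2 measuring 1.12 Å at the transition state. The forecast of 1.30 Å for H3-N2 came out 0.18 Å too long. The hydroxyl group of partner A enters with O3-H3 measuring 0.98 Å at the reactant end of the path and reaches the saddle point with O3-H3 measuring 1.42 Å at the transition state.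

Bond orders next. By bond order is meant the Wiberg bond order in the IAO basis, by charge the IAO charge, at B3LYP-D3(BJ)/def2-SVP. Of the two breaking bonds, the bond order of H8-C8 at the transition state, 0.61, is larger than that of O3-H3, 0.25. Of the two forming bonds, the bond order of H3-N2 at the transition state, 0.64, is larger than that of H8-C4, 0.32. The two bonds between heavy atoms stand with a C8-O3 bond order of 1.33 at the transition state and a C4-N2 bond order of 1.41. The path runs in one stage. Counting progress for the hydrogen on carbon, H8-C8 has covered 37% of the way to its product bond order at the transition state, and H8-C4 has covered 34% of the way to its product bond order. Counting for the hydrogen on oxygen, O3-H3 has covered 68% of the way to its product bond order, and H3-N2 has covered 67% of the way to its product bond order. Along the path H8-C4 lags behind H3-N2. The four forming and breaking bonds have made 52% of their change in bond order on average at the transition state. The blind forecast that the transition state would be central holds: this is a central transition state.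

Which way does charge go between the partners? For the frontier orbitals, the gap from the HOMO of partner A to the LUMO of partner B at B3LYP-D3(BJ)/def2-SVP, 6.9 eV, is smaller than the gap from the HOMO of partner B to the LUMO of partner A at B3LYP-D3(BJ)/def2-SVP, 8.0 eV. Across the pair, partner A has taken up 0.07 e of charge at the transition state, and partner B has given up 0.07 e of charge at the transition state.

Now the energies. What follows is electronic energy at ωB97M-V/def2-TZVP on geometries from B3LYP-D3(BJ)/def2-SVP in the gas phase wherever nothing else is named, with each barrier counted from the separated molecules. Comparing the two sides of the drawing, the calculation has a reaction energy of 1.1 kcal/mol in electronic energy between the separate, relaxed molecules of the two sides at ωB97M-V/def2-TZVP//B3LYP-D3(BJ)/def2-SVP in the gas phase. Each partner has to take its transition-state shape, and that has a price. Partner A needs 68.5 kcal/mol of electronic energy to distort partner A into its transition-state shape at B3LYP-D3(BJ)/def2-SVP in the gas phase. Partner B needs 11.1 kcal/mol of electronic energy to distort partner B into its transition-state shape at B3LYP-D3(BJ)/def2-SVP in the gas phase. Once distorted, the two meet with an electronic interaction energy of -61.2 kcal/mol between the two distorted partners at the transition state at B3LYP-D3(BJ)/def2-SVP in the gas phase. The 68.5 kcal/mol of electronic energy to distort partner A, the 11.1 kcal/mol of electronic energy to distort partner B and the electronic interaction energy of -61.2 kcal/mol between them add up to the barrier of 18.4 kcal/mol in electronic energy above the separated molecules at B3LYP-D3(BJ)/def2-SVP in the gas phase. The figure for this step comes from the calculation as a 28.8 kcal/mol barrier in electronic energy above the separated molecules at ωB97M-V/def2-TZVP//B3LYP-D3(BJ)/def2-SVP in the gas phase. The blind forecast of 38.0 kcal/mol for the barrier in electronic energy above the separated molecules at ωB97M-V/def2-TZVP//B3LYP-D3(BJ)/def2-SVP in the gas phase came out 9.2 kcal/mol too high.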